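What happens, bond by bond and in energy, in the step `C[CH2:5]/[CH:6]=[N:9]\[NH:7]O>>C[CH3:5].O[N:7]=[N+:9]=[CH-:6]`, and how high is its barrier?

As drawn, C5 is a methylene carbon that bears a methyl group and is bonded to C6. C6 carries one hydrogen and is doubly bonded to N9. N9 is singly bonded to N7, and N7 bears a hydroxyl group and H7. Ethane forms from the ethyl group and H7, and the chain of C6, N9 and N7 stays behind with its hydroxyl group, a formal negative charge on C6 and a formal positive charge on N9. The drawn structures settle the bonds: C5-H7 forms, C5-C6 breaks, N7-H7 breaks and N7-N9 rises to a double bond.

From these structures the forecaster reasoned that the step would sever a full carbon-carbon single bond. It reasoned that C5 would carry no heteroatom to stabilise an incipient charge or radical. The forecaster expected the product dipole to be high in energy, and it expected a very large barrier for the step. The forecaster argued that C5-C6 would stretch first and that H7 would transfer behind it. The forecaster thought that N7-H7 would stay intact until C5 came close enough to accept H7. The forecaster concluded that the path would run in two stages. Since the step should be markedly uphill, the transition state should resemble the products and be late.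

For the energies, barriers are counted from the minimum at the reactant end of the path; unless something else is named they are given in electronic energy, in the gas phase, at B3LYP-D3(BJ)/def2-SVP. Bond orders are Wiberg bond orders in the IAO basis.

In the calculation, the three bonds to watch are C5-H7, C5-C6 and N7-H7: 24% into the stretch of the path in which the bonds change, the electronic energy at B3LYP-D3(BJ)/def2-SVP in the gas phase stands at 57.5 kcal/mol above the minimum at the reactant end of the path; C5-H7 is 1.77 Å long (bond order 0.10), C5-C6 is 2.01 Å long (0.78), N7-H7 is 1.05 Å long (0.79).

How high is the saddle point? The climb comes out as an 80.1 kcal/mol barrier in electronic energy above the minimum at the reactant end of the path at B3LYP-D3(BJ)/def2-SVP in the gas phase. Beside it stands an 86.9 kcal/mol barrier in electronic energy above the minimum at the reactant end of the path at ωB97M-V/def2-TZVP//B3LYP-D3(BJ)/def2-SVP in the gas phase. On the height of the saddle, the blind forecast of 62.0 kcal/mol for the barrier in electronic energy above the minimum at the reactant end of the path at B3LYP-D3(BJ)/def2-SVP in the gas phase came out 18.1 kcal/mol too low.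

Where does the transition state lie? The transition state lies at 44% of the stretch of the path in which the bonds change. Concerning its position, the blind forecast that the transition state would be late does not hold: judged by how far the bond changes have come, the transition state is central.

Do the bonds change together or one after the other? C5-H7, C5-C6 and N7-H7 are about equally far along at the transition state. Bond by bond, C5-H7 reaches half of its change at 41% of the stretch of the path in which the bonds change, C5-C6 reaches half of its change at 39% of that stretch, and N7-H7 reaches half of its change at 40% of that stretch. As for the sequence, the blind forecast that C5-C6 would change before C5-H7 along the path stays open: the calculation does not settle it. The forecast that the path would run in two stages does not hold: the path runs in one stage.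

On the descent the same three bonds, C5-H7, C5-C6 and N7-H7, come up once more: 76% into the stretch of the path in which the bonds change, the electronic energy at B3LYP-D3(BJ)/def2-SVP in the gas phase stands at 67.5 kcal/mol above the minimum at the reactant end of the path; C5-H7 is 1.10 Å long (bond order 0.86), C5-C6 is 2.39 Å long (0.11), N7-H7 is 1.75 Å long (0.09).

At 76% of that stretch the path is not yet at its end: the energy there lies 27.4 kcal/mol above the minimum at the product end of the path. The calculation gives a reaction energy of 40.1 kcal/mol in electronic energy between the minima at the two ends of the path at B3LYP-D3(BJ)/def2-SVP in the gas phase.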